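Which bonds change in this ring, and how high is the barrier?

Take the groups as the drawing gives them: `CC(C)C[C:4]1=[CH:3][CH2:7][CH:9]=[C:6](C)[CH2:1]1>>CC(C)C[c:4]1[cH:3][cH:7][cH:9][c:6](C)[cH:1]1.[H][H]`

As drawn, from left to right, this step is a loss of dihydrogen from a cyclohexa-1,4-diene to an arene.

The reactant `C[C:6]1=[CH:9][CH2:7][CH:3]=[C:4](CC(C)C)[CH2:1]1` is a six-membered carbon ring, and its reacting carbons are the two methylene carbons, C1 and C7. Each carries two hydrogens: H1 is the one that leaves C1, and H7 is the one that leaves C7. Neither carbon bears any other group. C1 stands between C6, which bears a methyl group, and C4, which bears an isobutyl group. C7 stands between C3 and C9, and each of these carries one hydrogen and no other group. C1 and C7 lie opposite each other in the ring, with two carbons between them on either side.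

The bonds C1-H1 and H7-C7 break, and the new bond H7-H1 forms, which gives `[H][H]`. The ring bonds C1-C4, C6-C1, C7-C3 and C7-C9, drawn single in the reactant, gain double-bond character in the arene `C[c:6]1[cH:9][cH:7][cH:3][c:4](CC(C)C)[cH:1]1`. C4-C3 and C9-C6, drawn double in the reactant, become ring bonds of that arene.

The zero of every barrier is the reactant at its lowest located minimum; nothing was optimised in a solvent model: the gas-phase geometries are kept, and the energy in such a model is computed on them as they are; the barriers told here are electronic energies, all at B3LYP-D3(BJ)/def2-SVP. This step's barrier stands at 46.6 kcal/mol in the gas phase and at 46.1 kcal/mol in a conductor-like polarizable continuum model of acetonitrile: the change of medium shifts the barrier by -0.5 kcal/mol. Across the 117 steps counted in this class, the same change of medium shifts the barrier by -0.3 kcal/mol in the median, and by -0.5 kcal/mol to -0.1 kcal/mol in eight of ten; this step is one of the counted; it lies at the lower edge of that span. If a further step of this class is in question, the barrier in the gas phase less 0.3 kcal/mol serves as the estimate of the one in the conductor-like model of acetonitrile, the margin being 0.2 kcal/mol (so far does the span reach from its median); the margin takes up the spread of the shift: how near a continuum model comes to a real solvent is another matter; more than half of the median shift is margin here (0.2 kcal/mol of 0.3 kcal/mol): the direction carries to a further step, the size much less so. Taking this step as the case, 46.6 kcal/mol less 0.3 kcal/mol is 46.3 kcal/mol; in the conductor-like model of acetonitrile the calculation finds 46.1 kcal/mol, and that leaves 0.2 kcal/mol, inside the margin; without the 0.3 kcal/mol of the rule the gap is 0.5 kcal/mol.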